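Which bonds change in `COC(OC)[C:5](=[CH2:2])[CH2:7][N:6]=[N+:4]=[N-:8]>>COC(OC)[C:5]([CH2:2][N:8]=[N+:4]=[N-:6])=[CH2:7]`, and what becomes of its barrier?

N8-C2 is the bond that forms, and N6-C7 is the bond that breaks. The step drawn here, read from left to right, is a [3,3]-sigmatropic shift of an allylic azide (Winstein rearrangement). The molecules on the two sides of this step are the same, though atoms have changed places: the step is degenerate.

Start with the reactant. Its carbon C5 carries three groups: a methylene end, C2, joined by a double bond; a methylene group, C7, joined by a single bond; and a carbon bearing one hydrogen and two methoxy groups, a dimethyl acetal. The azide group is attached to C7 through N6. Its three nitrogens form a chain, N6, N4, N8, with a positive formal charge on N4 in the middle and the negative formal charge on the terminal atom N8. In the product the azide group is attached to C2 through N8, and N6 is the terminal atom with the negative formal charge. C7-C5 rises to a double bond, which makes C7 the methylene end, and C5-C2 drops to a single bond.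

The structures are the gas-phase ones throughout, and a solvent model is laid on them in single-point calculations; all barriers rest on electronic energies from B3LYP-D3(BJ)/def2-SVP; as its zero a barrier has the reactant at its lowest located minimum. From the gas phase to a conductor-like polarizable continuum model of acetonitrile this step's barrier goes from 24.6 kcal/mol to 23.4 kcal/mol, a shift of -1.2 kcal/mol with the change of medium. In the class as counted, 140 steps, the shifts centre on a median of -1.7 kcal/mol, with eight of ten inside -2.6 kcal/mol to -0.7 kcal/mol; this step, itself counted, lies within that span. If a further step of this class is in question, the barrier in the gas phase less 1.7 kcal/mol serves as the estimate of the one in the conductor-like model of acetonitrile; the margin that goes with the estimate is 1.0 kcal/mol, the farthest that the span runs from its median; the margin takes up the spread of the shift: how near a continuum model comes to a real solvent is another matter; the margin of this class is larger than half of its median shift (1.0 kcal/mol against 1.7 kcal/mol): in eight of ten counted steps the barrier shifts the same way, by -2.6 kcal/mol at one end and -0.7 kcal/mol at the other. Carried out on this step, the rule gives 24.6 kcal/mol less 1.7 kcal/mol, that is 22.9 kcal/mol, and the calculation in the conductor-like model of acetonitrile has 23.4 kcal/mol, a distance of 0.5 kcal/mol, inside the margin; with nothing taken off the gap would be 1.2 kcal/mol.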